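What is the ring of atoms in which the bonds change at the saddle point of `C[C:9](OO[CH:3]([OH:4])[CH2:1]C)=[O:6]>>C[C:9](OO[CH:3]=[O:4])([OH:6])[CH2:1]C`, and what does each reacting atom bear on either side of the step? The bonds that change in this step: a carbon-carbon bond forms, a hydrogen-oxygen bond forms, a carbon-carbon bond breaks, a hydrogen-oxygen bond breaks, a carbon-oxygen single bond becomes a double bond and a carbon-oxygen double bond becomes a single bond; the members of its class, steps that start from one molecule, drawn from two public data sets and recomputed here, share this pattern. The class takes in which changing bonds share an atom and leaves out all else in a structure; in size the members go up to 10 non-hydrogen atoms.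

At the saddle point the reacting atoms form a ring of six atoms: C9, O6, H4, O4, C3 and C1. The reactant `C[CH2:1][CH:3]([OH:4])OO[C:9](C)=[O:6]` is a peroxide whose two linking oxygen atoms join C3 to C9. C3 bears the hydroxyl oxygen O4 with its hydrogen H4, one further hydrogen and C1, the methylene carbon of an ethyl group. C9 is a carbonyl carbon, double-bonded to O6 and bearing a methyl group. Two pairs of bonds are exchanged in the ring. The C1-C3 bond breaks and the C9-C1 bond forms, while the O4-H4 bond breaks and the O6-H4 bond forms. C3-O4 rises to a double bond, and C9-O6 drops to a single bond. In the product `C[CH2:1][C:9](C)([OH:6])OO[CH:3]=[O:4]`, C9 bears the methyl group, the ethyl group through C1, the new hydroxyl group of O6 and the former H4, and the peroxide oxygen. C3 is a formyl carbon, holding O4, one hydrogen and the other peroxide oxygen.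

One level throughout, B3LYP-D3(BJ)/def2-SVP, gas phase, geometries and harmonic frequencies included; in this class one molecule passes through the saddle point; each barrier is taken from the minimum at the reactant end of the path. No vibration is ever at rest; what all of them keep at absolute zero is the zero-point energy, and its change enters the barrier. For this step the calculation gives 75.9 kcal/mol in electronic energy and 72.5 kcal/mol with zero-point energy: its correction is -3.4 kcal/mol. 162 steps counted for the class: a median correction of -3.3 kcal/mol, four in five between -4.6 kcal/mol and -2.2 kcal/mol; this step's correction lies inside that range. To estimate a further step of this class, take 3.3 kcal/mol off its electronic barrier and expect to be within 1.3 kcal/mol, as for at least four in five counted steps. For this step the median correction gives 72.6 kcal/mol, the computed barrier 72.5 kcal/mol: a gap of 0.1 kcal/mol, inside the margin.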